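Which bonds have to be made and broken in `C[C:2]#[N+:8][N-:3]/[C:6](C)=[N:7]/c1cccc(C#N)c1>>C[c:2]1[n:8][n:3][c:6](C)[n:7]1-c1cccc(C#N)c1`? C2-N7 is the one bond to be made, and no atom loses a neighbour.

The step drawn here, read from left to right, is a ring closure of an N-imidoyl nitrile imine to a 4H-1,2,4-triazole.

What is the reactant? It is an open chain running C2, N8, N3, C6, N7. C2 bears a methyl group and is joined by a triple bond to N8, which carries the formal positive charge. N3 carries the formal negative charge and is joined by a single bond to C6. C6 bears the second methyl group and a double bond to N7. N7 bears a phenyl ring with a cyano group meta to it.

Which atoms are to meet? C2 and N7 are the two ends of the chain, and C2-N7 joins them.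

What becomes of the other bonds of the chain? With the product written in localised bonds, C2-N8 is a double bond, N3-C6 rises to a double bond, and C6-N7 drops to a single bond.

What is new in the product? `C[c:2]1[n:8][n:3][c:6](C)[n:7]1-c1cccc(C#N)c1` is a neutral molecule with a five-membered ring, both formal charges are gone, and N7 now bears three single bonds.

The two barriers told here count from the reactant at its lowest located minimum; in this class one molecule passes through the saddle point; all at B3LYP-D3(BJ)/def2-SVP in the gas phase, the geometries and harmonic frequencies too.

The energy that vibrations keep at absolute zero, the zero-point energy, differs between starting point and saddle point: that difference is added to the electronic barrier.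

This step's barrier is 5.5 kcal/mol in electronic energy and 5.1 kcal/mol with zero-point energy: a correction of -0.4 kcal/mol.

Counted over 33 of the class's steps, the correction has a median of -0.5 kcal/mol; the middle four fifths reach from -0.7 kcal/mol to -0.4 kcal/mol; the step told here lies at the upper end of that range.

With only the electronic barrier of a further step in hand: take off 0.5 kcal/mol, keep 0.2 kcal/mol as margin; at least four of five counted steps lay inside.

The rule's answer for this step is 5.0 kcal/mol, the calculated barrier 5.1 kcal/mol; they part by 0.1 kcal/mol: inside the margin.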